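`O=C1CC[N+:6](=[CH2:9])[N-:3]1.COC(=O)[CH:2]=[CH2:4]>>COC(=O)[C@@H:2]1[CH2:9][N:6]2CCC(=O)[N:3]2[CH2:4]1`

`O=C1CC[N+:6](=[CH2:9])[N-:3]1.C[CH:2]=[CH2:4]>>C[C@@H:2]1[CH2:9][N:6]2CCC(=O)[N:3]2[CH2:4]1`

The pair shown is made of two reactions of a single class: each time, from left to right as drawn, a 1,3-dipolar cycloaddition of an azomethine imine to an alkene.

Same in both members: the azomethine imine on the left, a five-membered ring holding a carbonyl group and two adjacent nitrogens. N6 carries the formal plus charge and a double bond out of the ring to the methylene carbon C9; N3 carries the formal minus charge and is bonded to the ring's carbonyl carbon. The other left-hand partner is the alkene, with its double bond C2-C4 and C4 as a bare methylene end. On the right of each reaction stands one neutral molecule, a bicyclic one of two five-membered rings sharing a nitrogen-nitrogen bond. Two bonds are new there: C9-C2 forms and N3-C4 forms. C9-N6 drops to a single bond, C2-C4 drops to a single bond, and both formal charges are gone. The one change between the reactions is the group on C2: a methoxycarbonyl group in the methoxycarbonyl member, a methyl group in the methyl member. On the left it sits directly on an atom whose bonds change, the alkene carbon C2. On the right it is on that same atom, now a ring carbon bonded to C9 and C4, outside the new ring.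

Neither the kind of energy nor the medium changes: each number is an electronic reaction energy in the gas phase; either member's reaction energy is a difference between the separate, relaxed molecules of the two sides: right-hand side less left-hand side; which member has the lower, that is the more negative, reaction energy is said only for differences above 1.0 kcal/mol; the four numbers rest on the structures optimised at B3LYP-D3(BJ)/def2-SVP.

At B3LYP/def2-SVP the reaction energy of the methoxycarbonyl member is -34.0 kcal/mol and that of the methyl member -35.6 kcal/mol: the methyl member is lower in reaction energy by 1.6 kcal/mol.

For the reaction energy at B3LYP-D3(BJ)/def2-SVP the calculation returns -42.6 kcal/mol for the methoxycarbonyl member and -42.2 kcal/mol for the methyl member; with a difference of 0.4 kcal/mol no lower member is named.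

The difference, the methyl member's reaction energy less the methoxycarbonyl member's, is what a formal exchange would cost or give: the methyl member's reaction forwards together with the methoxycarbonyl member's backwards.

From B3LYP/def2-SVP to B3LYP-D3(BJ)/def2-SVP, -8.6 kcal/mol is the shift of the methoxycarbonyl member's reaction energy and -6.6 kcal/mol that of the methyl member's; the difference between the two changes by 2.0 kcal/mol, from -1.6 kcal/mol to +0.4 kcal/mol.

For this class the count runs over 288 pairs, which draw on 303 reactions: the median sizes are 8.4 kcal/mol for the shift of a reaction energy and 0.7 kcal/mol for the change of a difference; in eight pairs out of ten the change stays at 1.4 kcal/mol or less; of 199 pairs with a lower member at B3LYP/def2-SVP, that member is still the lower at B3LYP-D3(BJ)/def2-SVP in 174, the other one in 2, and the call is too close in 23; the pairs counted for the class include this pair.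

If a further pair from the class is to be judged, the difference at B3LYP/def2-SVP is kept as the estimate at B3LYP-D3(BJ)/def2-SVP, with 1.4 kcal/mol either way covering eight cases out of ten; in 174 of the 199 ranked pairs the lower member stays the same; a difference changes by 0.7 kcal/mol in the median, a reaction energy on its own shifts by 8.4 kcal/mol: at least twice as much; what is measured is the change of level, not the error of either level.

The rule, applied to this pair, misses by 2.0 kcal/mol, outside the 1.4 kcal/mol allowed; and a ranking is possible at B3LYP/def2-SVP (the methyl member lower) but not at B3LYP-D3(BJ)/def2-SVP.

How often such an estimate holds was counted on some computed cases of the class; for further cases it may hold less often.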